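`C=CC[N+:6](=[CH2:3])[O-:7].C1CC1[CH:4]=[CH2:1]>>C=CC[N:6]1[CH2:3][C@H:4](C2CC2)[CH2:1][O:7]1`

`C=CC[N+:6](=[CH2:3])[O-:7].O=[N+]([O-])[CH:4]=[CH2:1]>>C=CC[N:6]1[CH2:3][C@H:4]([N+](=O)[O-])[CH2:1][O:7]1`

Taken from left to right as drawn, the one reaction is a 1,3-dipolar cycloaddition of a nitrone to an alkene and so is the other.

One group separates the two reactions: C4 of the alkene bears a cyclopropyl ring in the cyclopropyl member and a nitro group in the nitro member. The left-hand side of each reaction holds two molecules. One is the nitrone, common to both members, in which the methylene carbon C3 is double-bonded to the positively charged N6; N6 also carries the negatively charged O7 and an allyl group. The other is the alkene, in which C4 is double-bonded to the terminal methylene carbon C1. The right-hand side of each reaction holds one molecule, with a five-membered ring running from N6 through C3, C4, C1 and O7 back to N6. Two bonds stand there that the left-hand side lacks: C3-C4 and O7-C1. No connection between two atoms is lost as drawn: C3-N6 drops to a single bond, C4-C1 drops to a single bond, and the formal charges on N6 and O7 are gone. The changed group stands directly on C4, an atom whose bonds change: on the left-hand side C4 is an alkene carbon, on the right-hand side the ring carbon between C3 and C1.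

A reaction energy is, for both members, the difference between the separate, relaxed molecules of the two sides, left-hand side subtracted from right-hand side; what is compared throughout is the electronic reaction energy at B3LYP-D3(BJ)/def2-SVP; structures are not part of the comparison: reactants and products are the gas-phase ones in both media; a difference of 1.0 kcal/mol or less is too close to call; above that, the lower reaction energy is the more negative or less positive one.

For the reaction energy in the gas phase the calculation returns -29.3 kcal/mol for the cyclopropyl member and -33.5 kcal/mol for the nitro member; the difference comes to 4.2 kcal/mol, and the lower value belongs to the nitro member.

In a conductor-like polarizable continuum model of toluene, -27.6 kcal/mol is computed as the reaction energy of the cyclopropyl member, -31.3 kcal/mol as that of the nitro member; the two differ by 3.7 kcal/mol, with the nitro member the lower.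

On paper, the nitro member's reaction forwards and the cyclopropyl member's backwards add up to an exchange, whose energy is the nitro member's reaction energy less the cyclopropyl member's.

The cyclopropyl member's reaction energy shifts by +1.7 kcal/mol between the gas phase and the conductor-like model of toluene; the nitro member's shifts by +2.2 kcal/mol; with its sign, the difference is -4.2 kcal/mol before and -3.7 kcal/mol after the change, 0.5 kcal/mol apart.

In this class, where 286 pairs of 353 reactions are counted, by size, reaction energies shift by 2.1 kcal/mol in the median and differences change by 0.4 kcal/mol; eight in ten differences change by no more than 0.7 kcal/mol; a lower member is named in the gas phase in 195 pairs; in the conductor-like model of toluene that member stays lower in 176, gives way in none, and the call is too close in 19; that count includes this pair.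

On a further pair from this class, no correction is applied: the difference in the gas phase is taken over in the conductor-like model of toluene, and eight times out of ten that misses by 0.7 kcal/mol or less; the lower member stays the lower in 176 of 195 pairs that can be ranked; one reaction energy alone shifts by 2.1 kcal/mol in the median, at least double the 0.4 kcal/mol of a difference; what is measured is the change of medium, not the error of the continuum model.

The rule, applied to this pair, misses by 0.5 kcal/mol, within the 0.7 kcal/mol allowed; in the gas phase as in the conductor-like model of toluene, the lower reaction energy belongs to the nitro member.

How often such an estimate holds was counted on some computed cases of the class; for further cases it may hold less often.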